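`N#Cc1ccc([C:8]2=[C:3](Cl)[C@H:2]3CC[C@@H:9]2[C:1]3=[O:5])cc1`

In the reactant a chlorine stands on C3 and a benzene ring with a cyano group para to the point of attachment stands on C8; C3 and C8 are the two carbons of the skeleton's double bond, and each is bonded to a bridgehead carbon, C3 to C2 and C8 to C9. The step as drawn is `N#Cc1ccc([C:8]2=[C:3](Cl)[C@H:2]3CC[C@@H:9]2[C:1]3=[O:5])cc1>>N#Cc1ccc([C:8]2=[CH:9]CC[CH:2]=[C:3]2Cl)cc1.[C-:1]#[O+:5]`. As drawn, from left to right, this step is a cheletropic loss of carbon monoxide from a cyclic ketone to a diene.

The skeleton holds seven ring carbons. The bridgeheads C2 and C9 each bear one hydrogen and are linked by three bridges: C3 and C8, two methylene groups, and the carbonyl carbon C1 alone. C1 bears O5 and no hydrogen, and its remaining two bonds go to the bridgeheads, so C3 and C8 each stand two bonds from it. The methylene groups, the benzene ring and the cyano group carry none of the bonds that change.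

Two bonds break, C2-C1 and C9-C1, and C1 departs with O5 as carbon monoxide, in which C1-O5 rises to a triple bond. No bond forms between atoms that were apart in the reactant. The six-membered ring of C2, C3, C8, C9 and the two methylene carbons stays in the diene product, and it is new in its bonds: C2-C3 and C8-C9 each rise to a double bond and C3-C8 drops to a single bond. The two double bonds are conjugated through C3-C8, with the chlorine and the aryl group on the inner carbons C3 and C8 and one hydrogen on each of the outer carbons C2 and C9.

Geometries from B3LYP-D3(BJ)/def2-SVP; on them electronic energies in the gas phase, barriers from the reactant at its lowest located minimum. At B3LYP-D3(BJ)/def2-SVP this step's barrier is 36.2 kcal/mol, at B3LYP-D3(BJ)/def2-TZVP 33.0 kcal/mol: a move by -3.2 kcal/mol. Eight of ten of the 378 steps of its class computed alike show a move between -4.0 kcal/mol and -2.7 kcal/mol, with a median of -3.5 kcal/mol: this step lies inside that span. For a next step of this class computed alike: add the class's median to the barrier at B3LYP-D3(BJ)/def2-SVP and allow for 0.8 kcal/mol: so near the sum came to the barrier at B3LYP-D3(BJ)/def2-TZVP in eight of ten or more of these steps. Tried on this step: 32.7 kcal/mol expected, 33.0 kcal/mol found at B3LYP-D3(BJ)/def2-TZVP: off by 0.3 kcal/mol, inside the allowance.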